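Two bonds change in `C[N:5]1[C@H](CO)[CH2:6]1>>C[NH+:5]1[C@H](CO)[CH-:6]1`: N5-H6 forms and C6-H6 breaks. A hydrogen-nitrogen bond forms and a carbon-hydrogen bond breaks: this step and the other members of its class, steps that start from one molecule, taken from two public data sets and computed anew, share this pattern of bonds. In the steps of one class the same bonds change and the same ones share an atom; the members have at most 9 non-hydrogen atoms. The reactant is a neutral aziridine, a saturated three-membered ring of one nitrogen and two carbons. N5 is the ring nitrogen: it carries a methyl group and is bonded to both ring carbons, which gives it three bonds, all to carbon, and it bears no hydrogen. C6 is the ring methylene carbon, bonded to N5, to the other ring carbon and to two hydrogens, of which H6 is one. N5 and C6 are directly bonded ring neighbours. The third ring atom is a stereogenic carbon bonded to both N5 and C6; it bears one hydrogen and a hydroxymethyl group, the only oxygen in the molecule. New in the product is the N5-H6 bond, and N5 now bears the former H6 and a formal positive charge. C6 now bears one hydrogen and a formal negative charge, and the two opposite formal charges stand on adjacent ring atoms of a molecule that is neutral overall. One level throughout, B3LYP-D3(BJ)/def2-SVP, geometries and harmonic frequencies included; 298.15 K, an ideal gas at 1 atm; in this class one molecule passes through the saddle point; each barrier is taken from the minimum at the reactant end of the path. A Gibbs free energy of activation adds to the electronic barrier the changes in zero-point energy, thermal enthalpy and, times minus the temperature, entropy. This step's barrier: 72.2 kcal/mol in electronic energy, 68.2 kcal/mol in free energy; the correction is -4.0 kcal/mol. One molecule keeps its translation and nearly all its rotation: the entropy term alone comes to -0.6 kcal/mol. Four in five of 197 counted steps of the class show a correction from -4.4 kcal/mol to -3.0 kcal/mol, median -3.7 kcal/mol; this step's correction lies inside that range. With only the electronic barrier of a further step in hand: take off 3.7 kcal/mol, keep 0.7 kcal/mol as margin; at least four of five counted steps lay inside. On this step the rule predicts 68.5 kcal/mol, the calculation finds 68.2 kcal/mol, 0.3 kcal/mol away, inside the margin.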